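Exam question: which bonds change in each of the two reactions drawn here, and what does the calculation give for the climb in each? The first reaction starts from `CN(C[CH:12](N)[OH:9])[C:4](O)=[O:13]`. The second reaction starts from `NC(N)=[C:10](O)[C:1]#[N:3]`.

The starting molecule of the first reaction is built around a tertiary nitrogen with three groups on it: a methyl group, a methylene group and a carbon, C4, that has a double bond to O13 and a single bond to a hydroxyl group. The methylene group leads on to C12, which bears an amino group, the hydrogen H12 and a hydroxyl group made up of O9 and H9. Two atoms, the methylene carbon and the nitrogen, lie between C12 and C4 along the chain. The molecule has two carbons bonded to oxygen at the two ends of that chain: C12 with one single bond to O9, and C4 with a double bond to O13 besides its hydroxyl group.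

The second reaction's starting molecule has a carbon-carbon double bond at its centre. One end of that double bond is C10, which carries a hydroxyl group and a cyano group, C1 being the cyano carbon and N3 the cyano nitrogen, with a triple bond between them. The other end is a carbon with two amino groups on it.

The first reaction ends at `CN(C[C:12](N)=[O:9])[CH:4](O)[OH:13]`. Two bonds form, C4-H12 and O13-H9, and two bonds break, C12-H12 and O9-H9. C12-O9 rises to a double bond, and C4-O13 drops to a single bond. Read atom by atom, H12 has moved from C12 to C4, and H9 has moved from O9 to O13. In the same step the reacting atoms C12, H12, C4, O13, H9 and O9 form a ring of six atoms at the transition state. What stands at the end that was missing at the start is an amide group at C12, with the amino group still in place beside the carbonyl oxygen O9, and a carbon C4 that is bonded to the central nitrogen, to H12 and to two hydroxyl groups.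

The second reaction ends at `NC(=[NH2+])[C@:10]1(O)[N:3]=[C-:1]1`. C10-N3 forms, and no bond breaks as drawn. C1-N3 is drawn as a triple bond at the start and as a double bond at the end. C10, C1 and N3 now make up a ring of three atoms in the product. At the transition state the reacting atoms of this reaction form a ring of three atoms too. C10 keeps its hydroxyl group and its bond to the carbon with the two amino groups, and it ends with four neighbours: the hydroxyl oxygen, that carbon, C1 and N3. The carbon-carbon double bond of the start is a single bond at the end. The double bond of the diamino carbon now runs to one of its nitrogens, and that nitrogen carries a formal positive charge, while C1 carries a formal negative charge. The starting molecule shows no formal charges; the two charges of the product cancel, and the molecule stays neutral overall.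

Put next to each other, the two drawings share a few things. Each holds hydroxyl and amino groups, and each is neutral at both ends. In each, the atoms that change are joined to one another within a single molecule. They part in much else. The first reaction's product is open-chain and the second's holds a ring. The first starting molecule has nine heavy atoms and ten bonds to hydrogen, and the second has seven heavy atoms and five bonds to hydrogen; each count is the same in the product. In the first reaction two hydrogens change partners, and in the second reaction every hydrogen stays on its atom. Between the two reactions as drawn, in the first reaction a hydrogen is among the atoms whose bonds form or break, in the second reaction none is; both start from one molecule and end as one; the two are paired because their electronic barriers lie within 5.0 kcal/mol, their heavy atoms within three, they share no molecule and are not of one class.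

In the first reaction the reacting carbons C12 and C4 sit at the two ends of the chain through the central nitrogen. In the second reaction C10, C1 and N3 are three neighbouring atoms of the starting molecule.

Each barrier is counted from the minimum at the reactant end of the path; all stand at ωB97M-V/def2-TZVP on geometries from B3LYP-D3(BJ)/def2-SVP in the gas phase. Temperature 298.15 K; zero-point and thermal terms from a frequency calculation at B3LYP-D3(BJ)/def2-SVP.

The first reaction's barrier in kcal/mol: electronic energy 58.5; with zero-point energy 53.5; enthalpy 52.7; free energy (harmonic, 1 atm) 55.3; free energy (low modes after Grimme, 1 M) 54.7. The barrier of the second reaction, kind by kind, in kcal/mol: 54.7 (electronic energy), 53.3 (with zero-point energy), 53.1 (enthalpy), 53.6 (free energy, harmonic, 1 atm), 53.5 (free energy, low modes after Grimme, 1 M).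

The saddle point of the first reaction holds all nine heavy atoms of its one molecule, and the saddle point of the second reaction all seven of its own. From 1 atm to 1 M neither free-energy barrier moves: in each reaction one species becomes one saddle point. The low modes' treatment after Grimme moves the first reaction's barrier by about -0.6 and the second's by about 0.0 kcal/mol in the last step, apart from the standard state.

The first reaction's barrier is the higher in both: by 3.8 kcal/mol in electronic energy and by 1.2 kcal/mol in free energy (low modes after Grimme, 1 M), a gap narrower by 2.6 kcal/mol. Zero-point energy changes the first reaction's barrier less the second's by -3.6, the step to enthalpy by -0.6, the step to free energy by +2.1 and the last step by -0.5 kcal/mol: -2.6 kcal/mol in all, from +3.8 kcal/mol in electronic energy to +1.2 kcal/mol in free energy (low modes after Grimme, 1 M); a plus raises the first reaction's barrier against the second's. Of the four steps zero-point energy moves the gap most; that step leads in 74 of every 100 pairs of this kind (a hydrogen at the changing bonds in one reaction alone; both from one molecule to one) drawn as this one is, computed alike, in which one step leads at all; what zero-point energy gives, the step to free energy takes back in part. Zero-point energy shifts the first reaction's barrier by -5.0 and the second reaction's by -1.4 kcal/mol; 3.6 kcal/mol lies between the two steps, and the lower one is the first reaction's.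

C12-H12, which breaks, ties H12 to the carbon that bears the amino group and the hydroxyl group, next to the methylene group in the chain. In the calculation, above 2,500 cm-1 the first reaction has ten modes in the reactant and eight at the saddle point, the second five and five; in both the first count equals the number of bonds to hydrogen atoms; in the first reaction two bonds to hydrogen break, C12-H12 and O9-H9, and two such modes are missing at the saddle point; in the second reaction none breaks and none is missing. Taking each reaction as drawn, of the two zero-point steps the modes above 2,500 cm-1 give -9.5 in the first reaction and -0.1 kcal/mol in the second, 9.4 kcal/mol apart, the lower in the first reaction; all other modes together give +4.5 in the first and -1.3 kcal/mol in the second. For the two moving hydrogens of the first reaction beside the ring closure of the second reaction, the zero-point step is the lower where a hydrogen is among the atoms whose bonds form or break, as in 79 of 100 pairs of this kind; here every pair of the kind is counted, whichever step leads, and only the two zero-point steps are compared. The modes above 2,500 cm-1 are the stretches of the bonds to hydrogen; in the first reaction the two bonds to hydrogen that break have no such stretch at the saddle point, and these stretches' zero-point energy comes off the barrier; the modes above 2,500 cm-1 put 9.4 kcal/mol between the two zero-point steps, and all other modes together take back 5.8 kcal/mol of it.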